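`CCOc1cccc(C)[c:5]1[NH:6][C:7]([c:2]1c(C)n(-c2ccc(C)cc2)n[n:1]1)=[O:4]`

Begin at the ethyl end of the drawing. Its oxygen sits on a benzene ring, and C5 of that ring lies between the ethoxy carbon and the carbon with the methyl group. From C5 you step to N6, which holds H6, and then to C7, the carbonyl carbon with O4. Beyond C7 lies C2 of a triazole ring, which holds N1, a methyl group and a para-tolyl group. The moving part is C7-N6. What happens here is a rotation around the carbon-nitrogen bond in an N-aryl amide. C5 and H6 trade places: C5 is on the side of O4 in the starting form, H6 in the final form. Both geometries and energies were obtained with OrbMol v2 (a neural network potential).

The forecaster read C7-N6 as the partial double bond of a secondary amide and judged that the turn broke the overlap between the nitrogen lone pair and the carbonyl. The start looked like the usual trans amide, with H6 in weak contacts to N1 and the ethoxy oxygen. The end looked like a less favourable cis amide that lost those contacts and, the forecaster mistakenly thought, pressed the lone pairs of O4 and the triazole together unless the triazole turned; in fact rotation about C7-N6 alone leaves N1 on the side away from O4. Crowding between the rings seemed eased, the doubly ortho-substituted ring standing nearly perpendicular to the amide plane and allowing some face-to-face contact. That same twist, the forecaster reasoned, kept the nitrogen lone pair available to the carbonyl, while the electron-poor triazole made the carbonyl a better acceptor and the lost contacts added to the climb. At the saddle, the forecaster pictured the axis stretching as it lost its double-bond character, with the nitrogen turning pyramidal.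

The scale is gas-phase electronic energy, from the starting minimum, unless said otherwise. The calculation yields a barrier of 17.9 kcal/mol in electronic energy. The path was traced from a single starting conformer. Set beside that figure a barrier of 17.7 kcal/mol in free energy at 298 K, low modes after Grimme, and with it 13.7 kcal/mol in electronic energy for the reverse step. The forecast of 18.5 kcal/mol for the barrier in electronic energy ended up 0.6 kcal/mol too high.

Where does the step finish? The step ends 4.2 kcal/mol above its start in electronic energy. In free energy at 298 K, end minus start is 3.6 kcal/mol. For the end minus the start in electronic energy the guess stood at 6.0 kcal/mol, 1.8 kcal/mol too high.

What does the axis do on the way up? C7-N6 comes to 1.44 Å at the top of the barrier, against 1.36 Å in the starting form and 1.36 Å in the final form. For the axis at the transition state the forecast stood at 1.43 Å, 0.01 Å too short. The angle sum at N6 moves from 356° through about 335° at the top of the barrier to 359°. Only one of the two paths over the top was calculated. The torsion O4-C7-N6-H6 is about -165° in the starting form, 60° at the top of the barrier and about 0° in the final form. The torsion O4-C7-N6-C5 reads -66° at the top of the barrier, against about -10° in the starting form and about -165° in the final form. At the top of the barrier C5 and H6 straddle the carbonyl plane and lean toward O4. C7-O4 runs from 1.22 Å through 1.21 Å at the top of the barrier to 1.22 Å. At the top of the barrier C7-C2 stands at 1.47 Å; it is 1.48 Å in the starting form and 1.48 Å in the final form.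

And what becomes of the contact at N1? The distance H6···N1 runs from 2.3 Å in the starting form to 3.5 Å at the top of the barrier and to 3.9 Å in the final form. The departure from flat about C7-C2 is about 5° in the starting form, about 0° at the top of the barrier and about 20° in the final form. A turn about C5-N6 comes with the motion. The potential approximates ωB97M-V/def2-TZVPD.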